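Which bonds change in this step, and what stands around the atoms that react?

The groups at the reacting atoms can be read straight off the drawing: `O=C(C(F)(F)F)[C:8]1=[CH:9][CH:13]=[CH:5][CH2:6][CH2:7]1.C[C:1]#[C:10]C>>O=C(C(F)(F)F)[c:8]1[cH:9][cH:13][cH:5][cH:6][cH:7]1.C/[CH:1]=[CH:10]\C`. As drawn, from left to right, this step is a transfer of two hydrogens from a cyclohexadiene to an alkyne, drawn as one step.

The cyclohexadiene is a six-membered carbon ring. C6 and C7 are its two neighbouring methylene carbons, each with two hydrogens, and these are the atoms that give up hydrogen. C7 is bonded to C8, and C8 bears a trifluoroacetyl group, a ketone whose carbonyl carbon also carries a trifluoromethyl group. C6 is bonded to C5, a ring carbon with one hydrogen. The ring's double bonds are C13-C5 and the one joining C8 to C9. The other molecule is an alkyne: C1 and C10 are joined by a triple bond, each carries one methyl group, and these are the atoms that take up hydrogen.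

On the product side, H6 has passed from C6 to C1 and H7 from C7 to C10. The new bonds are H6-C1 and H7-C10; the bonds gone are H6-C6 and C7-H7. C1-C10, triple in the alkyne, is a double bond in the product, an alkene whose two methyl groups stand cis to each other. C6 and C7 each end with one hydrogen, in a benzene ring that bears the trifluoroacetyl group at C8: the molecule is trifluoroacetophenone. C6-C7 gains double-bond character, as do C6-C5, C7-C8 and C9-C13. C13-C5 and C8-C9, double in the diene, are benzene ring bonds in the product.

Electronic energies in the gas phase are used throughout; one set of geometries, optimised at B3LYP-D3(BJ)/def2-SVP, serves both levels; by reaction energy is meant the difference between the separate, relaxed molecules of the two sides. This step's reaction energy is -39.5 kcal/mol at M06-2X/def2-TZVP and -40.9 kcal/mol at ωB97M-V/def2-TZVP; that is a shift of -1.4 kcal/mol. In this class, with 46 steps counted, the shift has a median of -0.8 kcal/mol, eight of ten from -1.2 kcal/mol to -0.2 kcal/mol; this step, one of those counted, lies under that span. Given a further step of the class, the class's rule gives that step's reaction energy at ωB97M-V/def2-TZVP as the one at M06-2X/def2-TZVP less 0.8 kcal/mol, give or take 0.6 kcal/mol (how far that span reaches from its median); the margin tells how well the one level can stand in for the other in this class, not how accurate either is; a margin of more than half the median (0.6 kcal/mol on 0.8 kcal/mol) leaves the sign of the shift settled in eight cases of ten and its size open between -1.2 kcal/mol and -0.2 kcal/mol: what carries over is which way, not how far. Applied to this step, the rule turns -39.5 kcal/mol into -40.3 kcal/mol (less 0.8 kcal/mol), where ωB97M-V/def2-TZVP gives -40.9 kcal/mol; the two values lie 0.6 kcal/mol apart, inside the margin; if the 0.8 kcal/mol is left out, the gap comes to 1.4 kcal/mol; a step beyond the span's end nearer the median can still lie inside the margin, which is the span's longer side.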